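How close did a forecast made from the structures alone come to the calculation for this ring and this alkyne?

Let us begin with what the forecaster could see, and what it could not. It saw the structures, the bonds that change, the level and the medium. It saw no number of the calculation. Here is the step as drawn: `C[c:7]1[n:4][n:6][cH:1][n:9][n:2]1.C1CC1[C:10]#[CH:5]>>C[C@@:7]12[N:4]=[N:6][C@@H:1]([N:9]=[N:2]1)[CH:5]=[C:10]2C1CC1`.

As drawn, from left to right, this step is a Diels-Alder reaction of an azine with an alkyne.

Partner A is `C[c:7]1[n:4][n:6][cH:1][n:9][n:2]1`, which bears C1, N2, N4, N6, C7 and N9, and partner B is `[CH:5]#[C:10]C1CC1`, which bears C5 and C10.

Take the ring first, and walk round it: C7, N4, N6, C1, N9, N2 and back to C7. That is a six-membered ring of four nitrogens and two carbons. The two carbons stand opposite each other, with two nitrogens between them on either side. C7 carries the methyl group and C1 carries a hydrogen. In the other molecule the triple bond joins C10, which carries the cyclopropyl group, to C5, which carries a hydrogen. Two bonds form, C7-C10 and C1-C5, and no bond breaks. In the drawn product N4-N6 rises to a double bond, and so does N2-N9. C7-N2, C7-N4, N6-C1 and N9-C1 each drop to a single bond, and C10-C5 is drawn double.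

Now follow the forecaster's reasoning. The forecaster reasoned that electrons would flow from the alkyne into the nitrogen-rich ring. It judged that C1 would be the more electrophilic end of the ring and the easier one to reach. The methyl group on C7 was thought to donate density and to get in the way of the approach. The forecaster reasoned that the cyclopropyl group on C10 would push density toward C5, which would make C5 the more nucleophilic carbon and the easier one to reach. The forecaster concluded that C1-C5 should be the shorter of the two forming bonds at the transition state, and that C7-C10 should stay the longer.

For the height of the climb, the forecaster argued that a triple bond should be a poorer partner than a double bond, since it is stiffer and its orbitals lie lower. It argued too, mistakenly, that a single methyl group is weakly activating and should give the ring modest help; a donor methyl in fact deactivates the ring in this kind of reaction. Both points, in the forecaster's view, should weigh on the climb from the complex of the two partners. The forecaster also reasoned that the forming bonds should still be long at the transition state, and that the ring should be only partly disrupted, so that the transition state should lie early.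

Now we turn to the calculation, and to geometry. The optimised transition state has a C7-C10 distance of 2.40 Å at the transition state.

The forecast of 2.40 Å for C7-C10 came out exactly right, which counts as a hit.

The other forming bond shows a C1-C5 distance of 2.03 Å.

The forecast of 2.15 Å for C1-C5 came out 0.12 Å too long, which counts as a hit.

The product end of the path has a C7-C10 distance of 1.50 Å at the product end of the path and a C1-C5 distance of 1.48 Å.

Lengths are one measure, and bond orders are another: the bond orders are of Wiberg's kind, in the IAO basis and the charges are IAO charges, at B3LYP-D3(BJ)/def2-SVP. Along the path the bonds change in one stage. The transition state carries a C7-C10 bond order of 0.23 at the transition state and a C1-C5 bond order of 0.40. Inside the ring it shows an N2-N9 bond order of 1.58 and an N4-N6 bond order of 1.58. At the ring carbon with the methyl group it shows a C7-N2 bond order of 1.26 and a C7-N4 bond order of 1.27. At the ring carbon with the hydrogen it shows an N9-C1 bond order of 1.23 and an N6-C1 bond order of 1.23. Between the two alkyne carbons it shows a C10-C5 bond order of 2.44.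

How far along the way are the forming bonds? C7-C10 has covered 23% of the way to its product bond order, and C1-C5 has covered 38% of the way to its product bond order. The two forming bonds have made 30% of their change in bond order on average. As to where the saddle point lies on the path, the blind forecast that the transition state would be early holds: the transition state is early.

Now come the energies: here the level is ωB97M-V/def2-TZVP//B3LYP-D3(BJ)/def2-SVP in the gas phase, energies are told in electronic energy and a barrier is measured from the complex of the two partners, save where something else is named. On the price of reaching the transition-state shapes, the electronic distortion energy of partner A at B3LYP-D3(BJ)/def2-SVP in the gas phase, 18.5 kcal/mol, is larger than that of partner B, 11.5 kcal/mol. Against that price stands an electronic interaction energy of -16.4 kcal/mol between the two distorted partners at the transition state at B3LYP-D3(BJ)/def2-SVP in the gas phase. Between the two ends of the step the calculation gives a -33.9 kcal/mol reaction energy between the minima at the two ends of the path, in electronic energy at ωB97M-V/def2-TZVP//B3LYP-D3(BJ)/def2-SVP in the gas phase. Last comes the climb itself, with a barrier of 24.0 kcal/mol above the complex of the two partners, in electronic energy at ωB97M-V/def2-TZVP//B3LYP-D3(BJ)/def2-SVP in the gas phase.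

The blind forecast of 22.0 kcal/mol for the barrier in electronic energy above the complex of the two partners at ωB97M-V/def2-TZVP//B3LYP-D3(BJ)/def2-SVP in the gas phase came out 2.0 kcal/mol too low, which counts as a hit.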